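Which groups sit on the reacting atoms in `N#Cc1cccc([C:3]([C:8]2=[C:9]([CH3:1])CCC2)=[O:2])c1>>N#Cc1cccc(/[C:3](=[C:8]2\CCC[C:9]2=[CH2:1])[OH:2])c1`? The step drawn here, read from left to right, is a [1,5] sigmatropic shift of hydrogen from a methyl group, cis to the carbonyl group, to the oxygen of an enone or enal, giving a dienol.

What does the reactant carry at each of these atoms? It is a ketone. The carbonyl carbon C3 is double-bonded to O2 and also bears C8 and a benzene ring, which has a cyano group meta to C3. C8 belongs to a five-membered carbocycle and is double-bonded to its ring neighbour C9. Each of these two alkene carbons has one ring methylene as its other ring neighbour. C9 also bears the methyl carbon C1, and H1 is one of the three hydrogens on C1.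

How are the reacting atoms linked? An unbroken chain runs from the methyl carbon through C9, C8 and C3 to O2, with the two double bonds of the reactant alternating along it.

Which bonds change along that chain? H1-C1 breaks and H1-O2 forms. C1-C9 rises to a double bond, and C9-C8 drops to a single bond. C8-C3 rises to a double bond, and C3-O2 drops to a single bond.

What is new in the product? O2 is now a hydroxyl oxygen on C3, C1 is a methylene end, and both double bonds of the diene stand outside the ring, one at C9 and one at C8.

One level throughout, B3LYP-D3(BJ)/def2-SVP, gas phase, geometries and harmonic frequencies included; in this class one molecule passes through the saddle point; each barrier is taken from the reactant at its lowest located minimum. The zero-point energy is the vibrational energy left at absolute zero; the saddle point's share less the starting point's is added to the electronic barrier. On this step a correction of -2.7 kcal/mol links the electronic barrier, 28.7 kcal/mol, to the barrier with zero-point energy, 26.0 kcal/mol. A median correction of -2.6 kcal/mol comes from 225 counted steps of the class; the range -2.8 kcal/mol to -2.5 kcal/mol covers four of five; the step told here lies inside that range. Take 2.6 kcal/mol off a further step's electronic barrier to estimate its barrier with zero-point energy; of the class's counted steps at least four in five lay within the margin, 0.2 kcal/mol. 28.7 kcal/mol less 2.6 kcal/mol leaves 26.1 kcal/mol; computed: 26.0 kcal/mol; the gap, 0.1 kcal/mol, lies inside the margin.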